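Of bonds to be made and broken, `C[C:2]1(C)[CH:5]=[CH:9][C:1](c2c(F)c(F)c(F)c(F)c2F)=[CH:8][S:7]1>>C[C:2](C)=[CH:5]/[CH:9]=[C:1](/c1c(F)c(F)c(F)c(F)c1F)[CH:8]=[S:7]` has one: S7-C2, which breaks. The step drawn here, read from left to right, is a six-electron ring opening of a 2H-thiopyran, in which the bond from sulfur to the saturated ring carbon breaks, to an open-chain thiocarbonyl compound with a cis middle double bond. The reactant `C[C:2]1(C)[CH:5]=[CH:9][C:1](c2c(F)c(F)c(F)c(F)c2F)=[CH:8][S:7]1` is a six-membered ring of one sulfur and five carbons, running S7, C2, C5, C9, C1, C8 and back to S7. C2 is the saturated ring carbon and bears two methyl groups. C5 and C9 each carry one hydrogen and share a double bond. C1 carries the pentafluorophenyl group, a benzene ring with fluorine on all five of its free carbons, and shares a double bond with C8, which carries one hydrogen. S7 has single bonds to C2 and C8 and bears nothing else. C9-C1 is drawn as a single bond between the two double bonds. C2-C5 rises to a double bond, C5-C9 drops to a single bond, C9-C1 rises to a double bond, C1-C8 drops to a single bond, and S7-C8 rises to a double bond. The product `C[C:2](C)=[CH:5]/[CH:9]=[C:1](\[CH:8]=[S:7])c1c(F)c(F)c(F)c(F)c1F` is an open chain: C2 now stands at its end as a carbon with two methyl groups and a double bond to C5, and S7 stands at the other end as a terminal sulfur, bonded to C8 alone. Counted from the reactant at its lowest located minimum: electronic energies, gas phase, geometries from B3LYP-D3(BJ)/def2-SVP throughout. Between B3LYP-D3(BJ)/def2-SVP and B3LYP-D3(BJ)/def2-TZVP this step's barrier moves by +0.3 kcal/mol: from 24.1 kcal/mol to 24.4 kcal/mol. For that change the class's median is +0.3 kcal/mol over 290 steps computed alike; eight of ten lie between +0.1 kcal/mol and +0.7 kcal/mol; this step lies inside that span. In the median the class hardly moves, by +0.3 kcal/mol: what matters is the allowance; for a next step computed alike expect the barrier at B3LYP-D3(BJ)/def2-TZVP within 0.4 kcal/mol of its barrier at B3LYP-D3(BJ)/def2-SVP plus the class's median: eight of ten or more of the steps counted came within the allowance. The bare distance between this step's two barriers is 0.3 kcal/mol; counting the median in, the sum is 24.4 kcal/mol, the distance 0.0 kcal/mol: within the allowance. The 290 steps counted include this step. B3LYP-D3(BJ)/def2-TZVP puts this step's barrier too low: on the same geometries ωB97M-V/def2-TZVP gives 31.7 kcal/mol.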